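Two bonds have to be made in `C[N+:1](=[CH2:9])[CH2-:3].C1COC([C:4]#[CH:5])O1>>C[N:1]1[CH2:9][CH:5]=[C:4](C2OCCO2)[CH2:3]1`: C9-C5 and C3-C4. As drawn, from left to right, this step is a 1,3-dipolar cycloaddition of an azomethine ylide to an alkyne.

I take the ylide `[CH2:9]=[N+:1]([CH2-:3])C` apart. N1 carries a methyl group, C9 and C3. N1 is drawn with a positive charge and C3 with a negative one. C9 is double-bonded to N1. Both C9 and C3 are methylene ends.

Now the alkyne `[CH:5]#[C:4]C1OCCO1`. C4 bears the ring with two oxygens. C5 bears a hydrogen. C4 and C5 are the two alkyne carbons.

I pair the ends. C9 goes to C5. C3 goes to C4. That closes a new ring through N1, C9, C5, C4 and C3. C9-N1 drops to a single bond. C5-C4 is drawn triple on the left and double on the right. On the right, N1 and C3 are drawn neutral. C4 still bears the ring with two oxygens, and C5 still bears its hydrogen. N1 still has its methyl group. The drawn changes are clear, and I commit to them. Now I follow the path.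

I fix the terms for the energies: what follows is electronic energy at B3LYP-D3(BJ)/def2-SVP in the gas phase, with each barrier counted from the complex of the two partners, wherever nothing else is named. For the bonds, the bond orders are of Wiberg's kind, in the IAO basis.

Where does the transition state lie? 21% of the stretch of the path in which the bonds change lies before the transition state. How high does it stand? The climb to it comes out as a barrier of 1.8 kcal/mol at B3LYP-D3(BJ)/def2-SVP in the gas phase, in electronic energy, above the complex of the two partners. The energy taken again on that geometry gives a barrier of 2.5 kcal/mol at ωB97M-V/def2-TZVP//B3LYP-D3(BJ)/def2-SVP in the gas phase, in electronic energy, above the complex of the two partners.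

Which of the two new bonds has come further at that saddle point? At the transition state, C9-C5 and C3-C4 are about equally far along. And along the path, do C9-C5 and C3-C4 change together or one after the other? Along the path C9-C5 and C3-C4 change together.

I check C9 against C5 and C3 against C4 at a point beyond the saddle: 49% of the way along the stretch of the path in which the bonds change, the electronic energy at B3LYP-D3(BJ)/def2-SVP in the gas phase lies 6.0 kcal/mol below the complex of the two partners; C9-C5 measures 2.22 Å (bond order 0.52), C3-C4 measures 2.20 Å (0.49). Then I check the same two pairs of atoms again: 100% of the way along that stretch, the energy lies at -65.3 kcal/mol; C9-C5 measures 1.58 Å (bond order 0.98), C3-C4 measures 1.57 Å (0.96).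

From the point at 100% of that stretch the energy has 16.9 kcal/mol yet to fall to the minimum at the product end of the path. The whole path carries a -82.2 kcal/mol reaction energy at B3LYP-D3(BJ)/def2-SVP in the gas phase, in electronic energy, between the minima at the two ends of the path.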